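In `CC(C)(N[CH:8](C)C)[C:5](C)=[O:1]>>CC1(C)N[C:8](C)(C)[C:5]1(C)[OH:1]` a methine carbon and a carbonyl carbon stand on the two sides of one amine nitrogen: C8 is the methine carbon of an isopropyl group on that nitrogen and bears H8 and two methyl groups, and C5 is the carbonyl carbon of an acetyl group, bonded to O1 and to a methyl group. The steps classed with this one are steps that start from one molecule, taken from two public data sets and computed anew; they share one pattern of bonds with it: a carbon-carbon bond forms, a hydrogen-oxygen bond forms, a carbon-hydrogen bond breaks and a carbon-oxygen double bond becomes a single bond. In the steps of one class the same bonds change and the same ones share an atom; the members have at most 10 non-hydrogen atoms. The reactant is one open-chain molecule, an amino ketone in which the nitrogen is a secondary amine nitrogen. Between C5 and the nitrogen stands a quaternary carbon with two methyl groups of its own. The chain from C5 to C8 runs through this carbon and the nitrogen, and the two reacting carbons are three bonds apart. Reactant and product are isomers, and no atom in either drawing bears a formal charge. C8-H8 breaks and O1-H8 forms, the hydrogen going from carbon to oxygen. In the same step the new bond C8-C5 forms and C5-O1 drops to a single bond. At the saddle point C5, O1, H8 and C8 form a ring of four atoms. The product has a four-membered ring of three carbons and one nitrogen, closed by C8-C5, and C5 now bears a methyl group and a hydroxyl group. B3LYP-D3(BJ)/def2-SVP, gas phase, for energies, geometries and harmonic frequencies alike; in this class one molecule passes through the saddle point, and both barriers count from the minimum at the reactant end of the path. No vibration is ever at rest; what all of them keep at absolute zero is the zero-point energy, and its change enters the barrier. -3.8 kcal/mol: that is the correction of this step, whose barrier is 85.4 kcal/mol in electronic energy and 81.6 kcal/mol with zero-point energy. Over 96 counted steps of the class: a median correction of -3.5 kcal/mol, -4.5 kcal/mol to -2.6 kcal/mol for four in five; this step's correction lies inside that range. The rule to carry over: electronic barrier less 3.5 kcal/mol gives the barrier with zero-point energy, within 1.0 kcal/mol for at least four in five counted steps. Tried on this step: 85.4 kcal/mol with 3.5 kcal/mol taken off comes to 81.9 kcal/mol; the calculation gives 81.6 kcal/mol: 0.3 kcal/mol off, inside the margin.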